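`C=[C:6]([C:7](N)=[C:8]=O)[CH3:2]`

Take the ring of four atoms at the saddle point, C2, C6, C7 and C8: these are the atoms in which the bonds change. Write the step out in front of you: `C=[C:6]([C:7](N)=[C:8]=O)[CH3:2]>>C=[C:6]=[C:7](N)[C:8](=O)[CH3:2]`. In this step, as in every member of its class, a carbon-carbon bond forms, a carbon-carbon bond breaks, a carbon-carbon single bond becomes a double bond and a carbon-carbon double bond becomes a single bond; the members are steps that start from one molecule, all from two public data sets and recomputed here. The class takes in which changing bonds share an atom and leaves out all else in a structure; in size the members go up to 10 non-hydrogen atoms.

What is the starting molecule? It is a ketene: C8 bears a double bond to oxygen and a double bond to C7. What does C7 bear besides? An amino group and a single bond to C6. And C6? It is an alkene carbon, with a double bond to a terminal methylene carbon and a single bond to the methyl carbon C2.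

Which bonds change, then? C2-C6 breaks and C2-C8 forms, and the methyl carbon has a new neighbour. C7-C6 rises to a double bond. C7-C8 drops to a single bond. What do you have in the product? An allene that is also a ketone: C6 now bears two double bonds, and C8 is a carbonyl carbon bearing the methyl carbon C2.

Both barriers count from the minimum at the reactant end of the path, at B3LYP-D3(BJ)/def2-SVP in the gas phase, with geometries and harmonic frequencies of that level; in this class one molecule passes through the saddle point. The zero-point energy is the vibrational energy left at absolute zero; the saddle point's share less the starting point's is added to the electronic barrier. This step has an electronic barrier of 71.2 kcal/mol; with zero-point energy it stands at 68.5 kcal/mol: a correction of -2.7 kcal/mol. -2.6 kcal/mol is the median correction over 812 of the class's steps, and -3.5 kcal/mol to -1.4 kcal/mol holds four in five of them; the step told here lies inside that range. A margin of 1.2 kcal/mol around the electronic barrier less 2.6 kcal/mol took in at least four in five of these steps: keep it for a further step. On this step the rule predicts 68.6 kcal/mol, the calculation finds 68.5 kcal/mol, 0.1 kcal/mol away, inside the margin.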